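In `CO[C:6](=[CH2:7])[CH-:2][N+:8]#[C:1]c1cccc(F)c1>>CO[C:6]1=[CH:2][N:8]=[C:1](c2cccc(F)c2)[CH2:7]1`, C1 bears a phenyl ring with a fluorine on it and is triply bonded to N8, the atom with the formal positive charge. N8 is joined to C2, the carbon with the formal negative charge and one hydrogen. C2 is joined to C6, which bears a methoxy group and a double bond to the methylene end, C7. In the drawn product, the new bond C1-C7 closes a five-membered ring that contains the nitrogen. C6-C7 drops to a single bond, C2-C6 rises to a double bond, and C1-N8 is drawn as a double bond. The fluorophenyl ring stays on C1 and the methoxy group stays on C6. As drawn, from left to right, this step is a 1,5-electrocyclisation of a C-vinyl nitrile ylide.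

The saddle point of this closure and the minima on both sides were optimised at B3LYP-D3(BJ)/def2-SVP, and every other level named here is a single point on those structures. How high is the barrier at each level? How large is the reaction energy at each? By how much does each single-point barrier differ from the barrier at the optimisation level? The setting, unless another is named: electronic energy, B3LYP-D3(BJ)/def2-SVP, the gas phase, with a barrier measured from the reactant at its lowest located minimum.

The closure of the ring has a barrier of 13.5 kcal/mol at B3LYP-D3(BJ)/def2-SVP in the gas phase, in electronic energy, above the reactant at its lowest located minimum. The first single point on the optimised structures gives a barrier of 13.5 kcal/mol at M06-2X/6-311+G(d,p)//B3LYP-D3(BJ)/def2-SVP in the gas phase, in electronic energy, above the reactant at its lowest located minimum. For the second single point, the calculation arrives at a barrier of 11.7 kcal/mol at PBE0-D3(BJ)/def2-TZVP//B3LYP-D3(BJ)/def2-SVP in the gas phase, in electronic energy, above the reactant at its lowest located minimum. The third single point yields a barrier of 11.2 kcal/mol at ωB97M-V/def2-TZVP//B3LYP-D3(BJ)/def2-SVP in the gas phase, in electronic energy, above the reactant at its lowest located minimum.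

Now the reaction energies, taken in the same sequence of levels. Passing from the open reactant to the ring, the calculation finds a -41.8 kcal/mol reaction energy at B3LYP-D3(BJ)/def2-SVP in the gas phase, in electronic energy, between the reactant and the product, each at its lowest located minimum. The first single point has a -47.3 kcal/mol reaction energy at M06-2X/6-311+G(d,p)//B3LYP-D3(BJ)/def2-SVP in the gas phase, in electronic energy, between the reactant and the product, each at its lowest located minimum. The second comes to a -47.7 kcal/mol reaction energy at PBE0-D3(BJ)/def2-TZVP//B3LYP-D3(BJ)/def2-SVP in the gas phase, in electronic energy, between the reactant and the product, each at its lowest located minimum. The third stands at a -49.4 kcal/mol reaction energy at ωB97M-V/def2-TZVP//B3LYP-D3(BJ)/def2-SVP in the gas phase, in electronic energy, between the reactant and the product, each at its lowest located minimum.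

What remains is the difference between each single-point barrier and the barrier at the optimisation level, again in the same sequence. In electronic energy in the gas phase, the change from B3LYP-D3(BJ)/def2-SVP to M06-2X/6-311+G(d,p)//B3LYP-D3(BJ)/def2-SVP moves the barrier, counted from the reactant at its lowest located minimum, by 0.0 kcal/mol: the two values count as about the same. Next, in electronic energy in the gas phase, the change from B3LYP-D3(BJ)/def2-SVP to PBE0-D3(BJ)/def2-TZVP//B3LYP-D3(BJ)/def2-SVP lowers the barrier, counted from the reactant at its lowest located minimum, by 1.8 kcal/mol. Lastly, in electronic energy in the gas phase, the change from B3LYP-D3(BJ)/def2-SVP to ωB97M-V/def2-TZVP//B3LYP-D3(BJ)/def2-SVP lowers the barrier, counted from the reactant at its lowest located minimum, by 2.3 kcal/mol.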